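The forecaster could see the two reactants, `N[CH2:9]O` and `C[C:8](=O)[OH:3]`, the two products, `C[C:8](=O)[C@@H:9](N)O` and `[OH2:3]`, and the list of bonds that change. It could see no geometry of the saddle point and no energy. The drawn structures say this much. C9 carries an amino group, a hydroxyl group and H9. C8 is the carbonyl carbon of the acid and carries the hydroxyl oxygen O3. C9-C8 forms and H9-O3 forms, while C9-H9 breaks and C8-O3 breaks. The four reacting atoms close a ring of four atoms at the transition state, and water leaves as the second product.

From these structures the forecaster reasoned toward a barrier. It reasoned that nothing prepares the carbon-hydrogen bond for breaking, and that a tight four-atom ring should make the exchange very costly. The forecaster thought that the acid would also give up the stabilisation of its carboxyl group. Some relief was expected from the two heteroatom groups on C9, which could steady positive charge there and give H9 some hydride character. The forecaster pictured a second possibility, in which C8 would turn acylium-like as O3 departs and H9 would go over as something like a proton. It reasoned that contacts between the polar groups of the two partners might take a little more off, so that the barrier should be very high but under the extreme values for such exchanges.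

On the geometry, the forecaster expected H9 to be shared between C9 and O3, with the new oxygen-hydrogen contact stretched beyond a normal bond. The new carbon-carbon bond was expected to be only partly made in the tight ring, at a distance well beyond a single bond. The forecaster concluded that, with the hydrogen roughly shared and the carbon-carbon bond partly made, the transition state should be central.

The RGD1 data set reports no path followed from this saddle point at a DFT level; it assigned the saddle point to this reaction with a trained classifier. The saddle point and the energies are the set's: electronic energies at B3LYP-D3/TZVP in the gas phase, each side as the set optimised it, each molecule on its own. Ours, at B3LYP-D3(BJ)/def2-SVP on the set's geometries, are the bond orders (Wiberg, IAO basis) and the IAO charges.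

The geometry of the four-atom ring comes before the energies. For the new carbon-carbon contact the optimised saddle point has a C9-C8 distance of 2.10 Å at the transition state. On that distance, the forecast of 2.00 Å for C9-C8 is 0.10 Å shorter than the calculated value and counts as a hit. The hydrogen sits between its two partners, with an H9-O3 distance of 1.25 Å and a C9-H9 distance of 1.42 Å. For the oxygen side of that pair: the forecast of 1.30 Å for H9-O3 is 0.05 Å longer than the calculated value and counts as a hit. The fourth edge of the ring shows a C8-O3 distance of 1.77 Å.

Bond orders say what these distances are worth. Of the two forming bonds, the bond order of C9-C8 at the transition state, 0.36, and that of H9-O3, 0.37, are about the same. Of the two breaking bonds, the bond order of C9-H9 at the transition state, 0.32, is smaller than that of C8-O3, 0.50. Each bond can also be put as a share of its own change between reactant and product. For the bonds at C9, C9-H9 stands at 66% of its change in bond order at the transition state, and C9-C8 stands at 39% of its change in bond order. At the transition state, C9-H9 is further along than C9-C8. For the bonds at O3, C8-O3 stands at 55% of its change in bond order at the transition state, and H9-O3 stands at 42% of its change in bond order. On average the four forming and breaking bonds stand at 50% of their change in bond order. As to where the saddle point stands between the two sides, the blind forecast that the transition state would be central holds: this is a central transition state.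

Now the energies. The balance between the two sides is a reaction energy that comes to 3.0 kcal/mol. For the back reaction, ketone plus water, the data set has a reverse barrier of 63.5 kcal/mol above the separate products. In the forward direction the calculation gives a barrier of 66.5 kcal/mol above the separate reactants. The blind forecast of 85.0 kcal/mol for the barrier lies 18.5 kcal/mol over the calculated value. A second calculation, at the more reliable ωB97M-V/def2-TZVP//B3LYP-D3(BJ)/def2-SVP and with each molecule at its lowest located minimum, gives this step a forward barrier of 74.3 kcal/mol. That calculation also gives this step a reaction energy of +7.9 kcal/mol.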